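Let us begin at the board with what the forecaster could see: the structures, the bonds that change, the level, the medium and the question asked. It could see no number of the calculation. Here is the step as drawn: `C[C:5]#[N+:1][CH2-:6].O=C(C(F)(F)F)[C:7]1=[CH:4]CCC1>>C[C:5]1=[N:1][CH2:6][C@H:4]2CCC[C@@:7]12C(=O)C(F)(F)F`. As drawn, from left to right, this step is a 1,3-dipolar cycloaddition of a nitrile ylide to an alkene. Partner A is `[CH2-:6][N+:1]#[C:5]C`, which bears N1, C5 and C6, and partner B is `O=C([C:7]1=[CH:4]CCC1)C(F)(F)F`, which bears C4 and C7.

In partner A, C5 carries a methyl group and a triple bond to N1, N1 bears the positive formal charge, and C6 is a methylene end with the negative formal charge. Partner B is a five-membered ring with one double bond. That double bond joins C7 and C4, and C7 also carries a carbonyl group whose other substituent is a trifluoromethyl group. On the board, C5-C7 forms, C6-C4 forms, C5-N1 drops to a double bond, and C7-C4 drops to a single bond.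

The forecaster reasoned that partner A should be an electron-rich dipole with its negative charge and its highest occupied orbital at C6. It reasoned that the trifluoroacetyl group should draw density from the double bond and leave C4 as the electrophilic site. The forecaster concluded that C6-C4 should carry the main interaction and be the shorter of the two new bonds at the transition state. The forecaster expected C5-C7 to be clearly longer, since C5 should be the less nucleophilic end and C7 the substituted carbon. It reasoned that both new bonds should still be long there. The forecaster concluded that the transition state should sit early on the path, closer to the complex than to the product. The forecaster reasoned that a small frontier orbital gap and the trifluoroacetyl group should ease the climb from the complex of the two partners. It reasoned that lost complexation energy and the geometric cost of the new center at C7 should add to that climb.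

Now we go to the calculation. We look at the s-trans transition state, with the oxygen of the non-reacting carbonyl group on the side of its bond to C7 away from the double bond C7-C4. The calculation finds that the path runs in one stage, and the saddle point carries a single imaginary frequency of 222i cm-1.

We start with C5-C7. The optimised structure has a C5-C7 distance of 2.67 Å at the transition state. The forecast of 2.65 Å for C5-C7 was 0.02 Å too short, which counts as a hit. Then we turn to C6-C4, where the computed geometry has a C6-C4 distance of 2.42 Å. The forecast of 2.20 Å for C6-C4 was 0.22 Å too short. The same two bonds end with a C5-C7 distance of 1.54 Å at the product end of the path and a C6-C4 distance of 1.55 Å.

We need a scale for bonds and charges: charges are IAO charges and bond orders are Wiberg bond orders in the IAO basis, at B3LYP-D3(BJ)/def2-SVP. How far have these bonds come at the saddle point? The two forming bonds stand at a C5-C7 bond order of 0.08 at the transition state and a C6-C4 bond order of 0.26. C5-C7 has covered 7% of the way to its product bond order, and C6-C4 has covered 22% of the way to its product bond order. On average the two forming bonds stand at 15% of their change in bond order, with a synchronicity of 0.48 at the transition state. The blind forecast that the transition state would be early holds: the transition state is early.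

We can also ask about the bonds next to the new ones. In the drawn product, C7-C4 drops to a single bond. The saddle point has a C7-C4 bond order of 1.56 at the transition state and a C6-N1 bond order of 1.39.

Next comes the motion across the saddle. C5-C7 makes up 7% of the stretching of the two forming bonds in the imaginary mode, and C6-C4 makes up 93% of the stretching of the two forming bonds in the imaginary mode. Along the path C5-C7 lags behind C6-C4.

What about charge between the partners? Partner A has given up 0.28 e of charge at the transition state, and partner B has taken up 0.28 e of charge at the transition state. On the side of partner A we note 0.04 e on C5 at the reactant end of the path and 0.12 e on C5 at the transition state. Beside these we write -0.29 e on C6 at the reactant end of the path and -0.26 e on C6 at the transition state.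

Now energies go up on the board. Unless the sentence names something else, read every energy as enthalpy at ωB97M-V/def2-TZVP on geometries from B3LYP-D3(BJ)/def2-SVP in the gas phase and every barrier as measured from the complex of the two partners. Shaping the partners has a price, and for partner A the calculation has 11.2 kcal/mol of electronic energy to distort partner A into its transition-state shape at B3LYP-D3(BJ)/def2-SVP in the gas phase. Partner B asks for 4.6 kcal/mol of electronic energy to distort partner B into its transition-state shape at B3LYP-D3(BJ)/def2-SVP in the gas phase. Against these stands an electronic interaction energy of -24.1 kcal/mol between the two distorted partners at the transition state at B3LYP-D3(BJ)/def2-SVP in the gas phase. Across the whole step we write down a reaction energy of -66.2 kcal/mol in enthalpy between the minima at the two ends of the path at ωB97M-V/def2-TZVP//B3LYP-D3(BJ)/def2-SVP in the gas phase.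

Our remaining question is how high the climb is. The calculation gives a 1.8 kcal/mol barrier in enthalpy above the complex of the two partners at ωB97M-V/def2-TZVP//B3LYP-D3(BJ)/def2-SVP in the gas phase. The blind forecast of 6.5 kcal/mol for the barrier in enthalpy above the complex of the two partners at ωB97M-V/def2-TZVP//B3LYP-D3(BJ)/def2-SVP in the gas phase was 4.7 kcal/mol too high.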